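The ring of atoms in which the bonds change can be read from the reaction as drawn: `C/[N:4]=[N+:2](\C)[N-:7]C(=O)C(F)(F)F.CC(=O)O[CH:9]=[CH2:6]>>CC(=O)O[C@H:9]1[N:4](C)[N:2](C)[N:7](C(=O)C(F)(F)F)[CH2:6]1`. The step drawn here, read from left to right, is a 1,3-dipolar cycloaddition of an azimine to an alkene. The left side holds two molecules. The azimine is an open chain of three nitrogen atoms, with a double bond between N4 and N2 and a single bond between N2 and N7. It carries a formal positive charge on N2 and a formal negative charge on N7. A methyl group stands on N4, a second methyl group on N2, and a trifluoroacetyl group on N7. The alkene is vinyl acetate: C9 bears the acetoxy group and one hydrogen, and C6 is a methylene end. The right side holds one molecule, a saturated five-membered ring that runs C9, N4, N2, N7, C6 and back to C9. Two bonds form. N4-C9 is a new bond between the methyl-bearing end of the nitrogen chain and the acetoxy-bearing carbon. N7-C6 is a new bond between the acylated end of the chain and the methylene carbon. No connection between two atoms is lost. What goes is a double bond at each site: N4-N2 drops to a single bond, and C9-C6 drops to a single bond. The formal charges on N2 and N7 are gone from the drawing of the product, which is neutral at every atom. C9 is now a stereocentre, drawn with one configuration, and C6 is a ring methylene. Throughout this class two molecules become one; the two reaction energies told here are taken between the separate, relaxed molecules of the two sides, as the product side's energy less the reactant side's; the geometries, the harmonic frequencies and the energies all come from one level, B3LYP-D3(BJ)/def2-SVP in the gas phase. In electronic energy the reaction energy is -48.1 kcal/mol, with zero-point energy -43.6 kcal/mol: this step's correction comes to +4.5 kcal/mol. Zero-point energy is what vibrations hold even at absolute zero; one molecule made from two has more vibrations than the two had together. Whatever the class, over 22,029 computed steps in which two molecules become one, the largest with 28 non-hydrogen atoms, +4.5 kcal/mol is the median correction, and from +3.4 kcal/mol to +5.6 kcal/mol lie four in five; for a step whose class is not counted, that gives: electronic reaction energy plus 4.5 kcal/mol, margin 1.1 kcal/mol. That count is mostly of cycloadditions, though, and a whole class of any kind can lie outside its margin. Set apart as this class, 232 counted steps show a median correction of +4.6 kcal/mol, with +4.2 kcal/mol to +5.1 kcal/mol for four in five; this step lies inside that range. To estimate the reaction energy with zero-point energy of a further step of this class, add 4.6 kcal/mol to its electronic reaction energy and allow 0.5 kcal/mol, as far as that range reaches from the median; both margins are on the correction between the two kinds of energy, neither on the level's own error. For this step the coarser estimate, -43.6 kcal/mol, meets the computed value to the tenth. Worked with the class's median, -48.1 kcal/mol plus 4.6 kcal/mol comes to -43.5 kcal/mol, 0.1 kcal/mol from the computed -43.6 kcal/mol, inside the class's margin of 0.5 kcal/mol; the nearer estimate is the coarser one.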